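Two bonds have to be made in `[CH:9]#[N+:5][O-:8].CC[C:2]#[C:4]C>>CC[c:2]1[o:8][n:5][cH:9][c:4]1C`: C9-C4 and O8-C2. No bond is drawn as broken, and no atom leaves. Look at the left side and you find C9-N5 drawn as a triple bond, with a formal plus on N5 and a formal minus on O8. In the other molecule, `C[C:4]#[C:2]CC`, C4-C2 is drawn as a triple bond, with a methyl group on C4 and an ethyl group on C2. What do you get on the right? You get a neutral five-membered ring, `CC[c:2]1[o:8][n:5][cH:9][c:4]1C`, in which oxygen and nitrogen are neighbours. At the transition state the reacting atoms C9, N5, O8, C2 and C4 form a ring of five atoms, and that is the case in all six members you are about to meet.

So what changes from member to member? The partner with the triple bond between carbons stays as it is, and the variation sits entirely in the group on C9. You have the hydrogen member, `C#[N+][O-]`, then the ethyl member, `CCC#[N+][O-]`, the vinyl member, `C=CC#[N+][O-]`, the methyl member, `CC#[N+][O-]`, the bromo member, `[O-][N+]#CBr`, and the cyclopropyl member, `[O-][N+]#CC1CC1`.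

Where does that group stand relative to the action? It stands directly on C9, one of the two atoms that takes up a new bond. N5 lies between C9 and O8, the other atom of that unit to take up a new bond. Now sort the six as drawn. In the ethyl, methyl and cyclopropyl members, C9 is joined to a saturated carbon, and the cyclopropyl group brings a three-membered ring of its own. In the vinyl member, C9 is joined to a carbon of a double bond. In the bromo member, C9 carries a halogen. In the hydrogen member, C9 carries no carbon substituent at all.

That leaves you with open questions. How high is the climb for each member? And which other quantity changes along with it?

Before we put figures on the climb, the setting, unless another is named: electronic energy, ωB97M-V/def2-TZVP//B3LYP-D3(BJ)/def2-SVP, the gas phase, with a barrier measured from the separated molecules.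

Take hydrogen and ethyl as the opening pair: the barrier in electronic energy above the separated molecules at ωB97M-V/def2-TZVP//B3LYP-D3(BJ)/def2-SVP in the gas phase for the hydrogen member, 17.7 kcal/mol, and that for the ethyl member, 17.1 kcal/mol, are about the same.

Put vinyl next to methyl, and the barrier in electronic energy above the separated molecules at ωB97M-V/def2-TZVP//B3LYP-D3(BJ)/def2-SVP in the gas phase for the vinyl member, 17.9 kcal/mol, and that for the methyl member, 17.5 kcal/mol, are about the same.

Now the remaining pair: the barrier in electronic energy above the separated molecules at ωB97M-V/def2-TZVP//B3LYP-D3(BJ)/def2-SVP in the gas phase for the cyclopropyl member, 16.1 kcal/mol, is higher than that for the bromo member, 13.2 kcal/mol.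

Over all six members the calculation spans a range of 4.7 kcal/mol between the lowest and the highest value of the barrier in electronic energy above the separated molecules at ωB97M-V/def2-TZVP//B3LYP-D3(BJ)/def2-SVP in the gas phase in the series.

What about the energy of the whole reaction? Does it change from member to member along with the barrier? Here are all six side by side: in rising order of the reaction energy in electronic energy between the separate, relaxed molecules of the two sides at ωB97M-V/def2-TZVP//B3LYP-D3(BJ)/def2-SVP in the gas phase: the bromo member, -92.4 kcal/mol; the cyclopropyl member, -83.5 kcal/mol, and the hydrogen member, -83.2 kcal/mol, and the vinyl member, -83.1 kcal/mol, and the methyl member, -82.8 kcal/mol, and the ethyl member, -82.7 kcal/mol, about the same.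

Next, look inside the transition state and ask how far the new bonds have come. You need one definition for that: the bond orders are of Wiberg's kind, in the IAO basis, at B3LYP-D3(BJ)/def2-SVP.

Over the whole series, the transition state is early in all six members.

Take the hydrogen member, where C9-C4 has covered 22% of the way to its product bond order at the transition state of the hydrogen member, and O8-C2 has covered 15% of the way to its product bond order.

Turn to the bromo member, and C9-C4 has covered 18% of the way to its product bond order at the transition state of the bromo member, while O8-C2 has covered 15% of the way to its product bond order.

For that member, C9-C4 and O8-C2 are about equally far along at the transition state of the bromo member.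

How evenly do the two new bonds develop? The optimised structures give a synchronicity of 0.82 at the transition state of the hydrogen member, next to a synchronicity of 0.86 at the transition state of the vinyl member and a synchronicity of 0.88 at the transition state of the bromo member.

Does the C9-C4 distance at the transition state go along with the barrier?

In rising order of the length of C9-C4 at the transition state: the hydrogen member, 2.20 Å; the ethyl member, 2.24 Å, and the cyclopropyl member, 2.25 Å, and the methyl member, 2.25 Å, and the vinyl member, 2.26 Å, about the same; the bromo member, 2.31 Å.

Among the six members, in every pair that differs in both, the lower barrier in electronic energy above the separated molecules at ωB97M-V/def2-TZVP//B3LYP-D3(BJ)/def2-SVP in the gas phase goes with the longer C9-C4 distance at the transition state; in two further pairs the barrier differs though that distance does not.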